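What sits at the reacting atoms as drawn? In the reactant `c1ccc([C:4](=[O:9])[N-:7][N+:2]#[C:3]c2cccnc2)cc1`, C3 carries a pyridine ring and C4 carries a phenyl ring, and O9 is a terminal oxygen doubly bonded to C4. The product is `c1ccc(-[c:4]2[o:9][c:3](-c3cccnc3)[n:2][n:7]2)cc1`.

The step drawn here, read from left to right, is a ring closure of an N-acyl nitrile imine to a 1,3,4-oxadiazole.

What is the reactant? Its reacting part is an open chain of five atoms, running O9, C4, N7, N2, C3. C4 is a carbonyl carbon, single-bonded to N7. N7 bears a formal negative charge, and its neighbour N2 bears a formal positive charge, with a triple bond from N2 to C3. The two formal charges cancel, so the molecule as a whole is neutral.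

What is the product? It is a neutral molecule with a five-membered ring of two carbons, two nitrogens and one oxygen. In this ring O9 stands between the two carbons, and the two nitrogens are neighbours.

Which bond is new? One bond forms, C3-O9, and it joins the two ends of the chain. O9 has one neighbour in the reactant, C4, and two in the product, C4 and C3. C3 gains O9 as its third neighbour.

Which bonds are gone? As drawn, none breaks; the change lies in bond orders. Written with localised bonds, the product has C4-O9 as a single bond, so C4-O9 drops to a single bond. N7-C4 rises to a double bond. C3-N2 is drawn triple in the reactant and double in the product. The formal charges on N7 and N2 are gone on the product side.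

The comparison is of electronic energies in the gas phase; both levels are run on one set of geometries, from B3LYP-D3(BJ)/def2-SVP; by reaction energy is meant the difference between the reactant and the product, each at its lowest located minimum. This step's reaction energy is -38.3 kcal/mol at M06-2X/def2-TZVP and -41.7 kcal/mol at ωB97M-V/def2-TZVP; the shift is -3.4 kcal/mol. In this class, with 134 steps counted, the same change of level shifts the reaction energy by -3.3 kcal/mol in the median, by -3.6 kcal/mol to -3.1 kcal/mol in eight of ten; among those counted, this step lies inside that span. Given a further step of the class, take 3.3 kcal/mol off the value at M06-2X/def2-TZVP, and the result estimates its reaction energy at ωB97M-V/def2-TZVP, usually to within 0.3 kcal/mol (how far the span above reaches from its median); that margin is on the change of level alone. On this step: -38.3 kcal/mol less 3.3 kcal/mol gives -41.6 kcal/mol, where ωB97M-V/def2-TZVP gives -41.7 kcal/mol, a gap of 0.1 kcal/mol, inside the margin.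

How often such an estimate holds was counted on some computed cases of the class; for further cases it may hold less often.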